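Look first at what the forecaster had in hand, and at what it lacked. It could see the drawn structures, the list of bonds that change, the level and the medium. It could see no energy, no distance and no charge from the calculation. You start from the same place. Here is the step as drawn: `C[C@H:7]1[C:9](=O)[O:6][CH2:3][CH:5]=[C:2]1C(F)(F)F>>C/[CH:7]=[C:2](\C(F)(F)F)[CH:5]=[CH2:3].O=[C:9]=[O:6]`.

What do you read off it? On the left stands a six-membered ring that holds an ester group. The ring oxygen O6 sits between the carbonyl carbon C9 and the methylene carbon C3. C9 is joined to C7, which carries a methyl group and a hydrogen, and C7 is joined to C2. C2 carries the trifluoromethyl group and a double bond to C5, and C5 closes the ring through its bond to C3. On the right stand a diene and carbon dioxide.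

The step drawn here, read from left to right, is a retro-hetero-Diels-Alder loss of carbon dioxide from a 3,6-dihydro-2-pyranone to a diene.

Which bonds have to change? C7-C9 breaks and C3-O6 breaks. O6-C9 rises to a double bond, C7-C2 rises to a double bond, C5-C3 rises to a double bond and C2-C5 drops to a single bond.

What should all that cost? The forecaster reasoned that the loss of carbon dioxide would be only mildly favorable in enthalpy. It thought that this would give the barrier no help. The methyl group on C7 should help a little, and the trifluoromethyl group on C2 should cost a little. The forecaster expected these two effects to roughly balance.

And what should the two breaking bonds look like at the top? The forecaster judged the allylic bond C3-O6 to be the weaker of the two. It expected oxygen to tolerate the developing negative charge well. It thought that C7-C9 would need more reorganization because C9 would have to end up in linear carbon dioxide. The forecaster expected C3-O6 to be the longer of the two at the transition state. Both bonds should be stretched, and neither should be fully separated. The forecaster pictured a central transition state.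

Turn now to the calculation. What follows is enthalpy at ωB97X-D/def2-TZVP on geometries from B3LYP-D3(BJ)/def2-SVP in the gas phase wherever nothing else is named, with each barrier counted from the reactant at its lowest located minimum.

How high is the climb? Keeping the structures of the saddle point and of the minima on both sides as B3LYP-D3(BJ)/def2-SVP gave them, the barrier in enthalpy above the reactant at its lowest located minimum in the gas phase is 39.5 kcal/mol at B3LYP-D3(BJ)/def2-SVP, 37.7 kcal/mol at B3LYP-D3(BJ)/def2-TZVP, 47.5 kcal/mol at M06-2X/6-31G(d), 45.7 kcal/mol at ωB97M-V/def2-TZVP and 45.3 kcal/mol at ωB97X-D/def2-TZVP. The blind forecast of 43.0 kcal/mol for the barrier in enthalpy above the reactant at its lowest located minimum at ωB97X-D/def2-TZVP//B3LYP-D3(BJ)/def2-SVP in the gas phase was 2.3 kcal/mol too low.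

What does a surrounding continuum do to that climb? Going from the gas phase to the SMD (solvation model based on density) continuum model of acetonitrile at B3LYP-D3(BJ)/def2-SVP, in electronic energy, moves the barrier, counted from the reactant at its lowest located minimum, by 0.1 kcal/mol, which counts as about the same. Then going from the gas phase to the SMD (solvation model based on density) continuum model of toluene at B3LYP-D3(BJ)/def2-SVP, in electronic energy, moves the barrier, counted from the reactant at its lowest located minimum, by 0.2 kcal/mol, which counts as about the same.

Now the geometry. What kind of point is this? The optimised structure has a single imaginary frequency of 633i cm-1. Of the stretching of the two breaking bonds in the imaginary mode, C7-C9 makes up 66%. The path has a single stage.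

Start with C7-C9. The calculation takes it from a C7-C9 distance of 1.53 Å at the reactant end of the path to a C7-C9 distance of 1.86 Å at the transition state. The forecast of 2.10 Å for C7-C9 was 0.24 Å too long.

What about the other breaking bond? It runs from a C3-O6 distance of 1.42 Å at the reactant end of the path to a C3-O6 distance of 2.10 Å at the transition state. The forecast of 2.25 Å for C3-O6 was 0.15 Å too long, which counts as a hit.

Lengths give you one view of the structure, and bond orders give you another. The bond orders are of Wiberg's kind, in the IAO basis and the charges are IAO charges, at B3LYP-D3(BJ)/def2-SVP. Three bonds gain double-bond character in this step. The optimised structure has C7-C2 with a bond order of 1.29 at the transition state, C5-C3 with a bond order of 1.47 and O6-C9 with a bond order of 1.53. Beside them stands C2-C5 with a bond order of 1.40.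

How far have the two breaking bonds come? The bond order of C3-O6 at the transition state, 0.32, is smaller than that of C7-C9, 0.53. C7-C9 stands at 44% of its change in bond order at the transition state, and C3-O6 stands at 66% of its change in bond order. At the transition state, C3-O6 is further along than C7-C9. The calculation assigns the step a synchronicity of 0.80 at the transition state. The two breaking bonds have made 55% of their change in bond order on average at the transition state.

Where on the path does that put the saddle point? The blind forecast that the transition state would be central holds: the transition state is central.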